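`COC(=O)[C:8]1=[CH:7][C@H:5]2[C@H](C)[C@@H](C=O)[C@@H:3]1[O:1][C:9]2=O`

Groups at the reacting atoms, straight off the drawing: a methyl ester group on C8, right next to bridgehead C3, and a lactone carbonyl at C9, bonded to bridgehead C5: `COC(=O)[C:8]1=[CH:7][C@H:5]2[C@H](C)[C@@H](C=O)[C@@H:3]1[O:1][C:9]2=O>>COC(=O)[C:8]1=[CH:3][C@H](C=O)[C@@H](C)[CH:5]=[CH:7]1.O=[C:9]=[O:1]`.

The step drawn here, read from left to right, is a retro-Diels-Alder loss of carbon dioxide from the bicyclic adduct of a 2-pyrone and an alkene.

Bridgeheads C3 and C5 each bear one hydrogen and are linked by three two-atom bridges: the alkene C8 and C7, the lactone O1 and C9, and a saturated pair of carbons. In that saturated pair, the carbon bonded to C5 carries a methyl group and the carbon bonded to C3 carries an aldehyde group. C7 bears one hydrogen. C3, C8, C7, C5 and the saturated pair make up a six-membered carbocycle, spanned by the O1 and C9 bridge.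

Two bonds break: C5-C9 and C3-O1. O1-C9 rises to a double bond. C5-C7 rises to a double bond, C8-C3 rises to a double bond, and C7-C8 drops to a single bond. New in the ring product is a diene: C3 and C5 are now alkene carbons, each still with its hydrogen, and the ester group on C8 is attached to a diene carbon. C9 leaves as carbon dioxide, double-bonded to O1 and to its former carbonyl oxygen.

The geometries come from B3LYP-D3(BJ)/def2-SVP; the barriers, electronic energies in the gas phase, count from the reactant at its lowest located minimum.

At B3LYP-D3(BJ)/def2-SVP this step's barrier is 33.3 kcal/mol, at ωB97M-V/def2-TZVP 39.9 kcal/mol: a move by +6.6 kcal/mol.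

Of its class 244 steps are computed alike: for them that move has a median of +6.9 kcal/mol, and eight of ten lie between +6.3 kcal/mol and +7.3 kcal/mol: this step lies inside that span.

A next step of this class computed alike: its barrier at B3LYP-D3(BJ)/def2-SVP plus the class's median, give or take 0.6 kcal/mol, is what to expect at ωB97M-V/def2-TZVP: it held in eight of ten or more of these steps.

6.6 kcal/mol is this step's miss with nothing added, 0.3 kcal/mol its miss with the median added (33.3 kcal/mol gives 40.2 kcal/mol, against 39.9 kcal/mol at ωB97M-V/def2-TZVP); the second is within the allowance.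

This step is one of the 244 steps counted.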